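`[CoH:1]<-1(<-[CH:3](CN2C(=O)/C(=C/c3ccccn3)NC2=S)=[CH2:6]1)(<-[C-]#[O+])(<-[C-:5]#[O+])<-[P:4](C)(c1ccccc1)C`

I begin with what stays the same. The ring with its thione and its pyridine arm appears on both sides, hung from C3 through a methylene group. Nothing on it changes. Here is the step: `[CoH:1]<-1(<-[CH:3](CN2C(=O)/C(=C/c3ccccn3)NC2=S)=[CH2:6]1)(<-[C-]#[O+])(<-[C-:5]#[O+])<-[P:4](C)(c1ccccc1)C>>[Co:1](<-[P:4](c1ccccc1)(C)C)(<-[C-]#[O+])([C@H:3](CN1C(=O)/C(NC1=S)=C/c1ccccn1)[CH3:6])<-[C-:5]#[O+]`. The change drawn is an insertion of an alkene into a cobalt-hydrogen bond that gives the branched alkyl. Now I read the metal. In the starting complex Co1 carries dimethylphenylphosphine and two carbon monoxide ligands. C3 and C6 share one side-on hold on Co1, and H1 sits on Co1 as well. C6-H1 forms, and Co1-H1 and Co1-C6 pass into an agostic contact. C3 stays on Co1, and C6 ends as a methyl group on C3. Behind both energies and geometries stands the neural network potential OrbMol v2; OrbMol v2 approximates ωB97M-V/def2-TZVPD, and a small network trained at this level on like steps corrected both geometries and energies.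

What does the drawing leave open? I take the questions in turn. Which spin state does the complex carry? The complex was taken as a singlet at all three points. How many ligand arrangements did I get? One arrangement of the ligands was computed. Was another reactive group tried? No other reactive group of the molecule was tried. Where does P4 stand? At the start P4 stands beside H1 on Co1, and at the end it still stands beside H1. How does the alkene lie against the metal hydrogen? The alkene starts turned across the bond from Co1 to H1 and has not fully lined up at the saddle point. Does the final drawing leave out a contact? At the end H1 and C6 are held by Co1 in an agostic contact that is not drawn.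

Now the shape. I follow the travelling hydrogen first. C6-H1 goes from 1.68 Å at the top of the barrier to 1.16 Å in the final form. Co1-H1 passes from 1.47 Å through 1.49 Å at the top of the barrier to 1.77 Å. Then I turn to the carbons on the metal. Co1-C6 is 2.05 Å in the starting form, 2.09 Å at the top of the barrier and 2.22 Å in the final form. At the top of the barrier Co1-C3 is 2.05 Å, in the final form 1.96 Å. The alkene carbons come next. C3-C6 comes to 1.41 Å at the top of the barrier, against 1.40 Å in the starting form and 1.50 Å in the final form. I check the angles inside the group of moving atoms. At the top of the barrier the angle C3-Co1-H1 comes to 86°. At the top of the barrier the angle Co1-H1-C6 comes to 82°. One carbonyl carbon also deserves a look. Co1-C5 runs from 1.80 Å through 1.78 Å at the top of the barrier to 1.76 Å.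

Last, the energies. Barriers are counted from the first minimum, in gas-phase electronic energy. I read off a barrier of 10.3 kcal/mol. The path started from a single initial conformer. I also note 11.9 kcal/mol for the reverse step, and the step ends 1.6 kcal/mol below its start. Zero-point energy is left out of the electronic energies, while a hydrogen moves in this step. The calculation did not choose which carbon ends on cobalt; the drawing set it.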